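Read as drawn, `COC[C:7]1=[C:1](OC)[C@@H:3]2CC[C@H:4]1[C:8]2=[O:5]>>COC[C:7]1=[CH:4]CC[CH:3]=[C:1]1OC.[C-:8]#[O+:5]` places a methoxy group on C1 and a methoxymethyl group on C7, the two carbons of the ring double bond of the reactant. The step drawn here, read from left to right, is a cheletropic loss of carbon monoxide from a cyclic ketone to a diene.

The methoxy group is attached to C1 through its oxygen, and the methoxymethyl group is attached to C7 through its methylene carbon. The reactant is a bridged bicyclic ketone. Its carbonyl carbon, C8, is double-bonded to O5 and forms a one-carbon bridge between the bridgehead carbons C3 and C4, each of which bears one hydrogen. Two other bridges link these bridgeheads. One consists of two methylene groups, which stand outside the list of changing bonds. The other is the alkene unit, with C3 bonded to C1 and C4 bonded to C7. C1, C7, the two bridgeheads and the two methylene carbons make up a six-membered ring, and C8 closes two five-membered rings across it.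

Two bonds break: C3-C8 and C4-C8. C8 departs with O5 as carbon monoxide, and the C8-O5 bond rises to a triple bond. In the same step, C3-C1 rises to a double bond, C7-C4 rises to a double bond, and C1-C7 drops to a single bond. The new feature of the six-membered ring that remains is its pair of double bonds, linked through C1-C7. C3 and C4 are now alkene carbons, each bearing one hydrogen, and the bridge is gone.

Electronic energies in the gas phase, barriers from the reactant at its lowest located minimum; both levels on geometries from B3LYP-D3(BJ)/def2-SVP. This step's barrier is 34.2 kcal/mol at M06-2X/def2-TZVP and 36.9 kcal/mol at ωB97M-V/def2-TZVP: it moves by +2.7 kcal/mol. In its class, 378 steps computed alike, the same change comes to +2.4 kcal/mol in the median and to between +2.0 kcal/mol and +2.7 kcal/mol in eight of ten: this step lies at the upper edge of that span. Add the class's median to a barrier at M06-2X/def2-TZVP: in eight of ten or more of these steps the sum lay within 0.4 kcal/mol of the barrier at ωB97M-V/def2-TZVP; on a next step of the class allow for as much. This step's own sum, 36.6 kcal/mol, misses its barrier at ωB97M-V/def2-TZVP by 0.3 kcal/mol: within the allowance.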